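The cyano member: `N#C[C@@H:6]1[CH:7]=[C:1](C(F)(F)F)[O:5]1>>N#C/[CH:6]=[CH:7]/[C:1](C(F)(F)F)=[O:5]`. The cyclopropyl member: `FC(F)(F)[C:1]1=[CH:7][C@@H:6](C2CC2)[O:5]1>>FC(F)(F)[C:1](/[CH:7]=[CH:6]/C1CC1)=[O:5]`. The two reactions drawn here belong to one class: read from left to right, each is a four-electron ring opening of a 2H-oxete.

Both reactions share the same ring and the same reorganisation of it. Each reactant is a four-membered ring of one oxygen and three carbons. Going round the ring, O5 is bonded to C1, C1 is doubly bonded to C7, C7 is bonded to C6, and C6 is bonded back to O5. C1 carries a trifluoromethyl group in the cyano member and in the cyclopropyl member alike, C7 carries one hydrogen, and C6 is a stereocentre with one hydrogen. One bond breaks, O5-C6, and this opens the ring; no bond forms between atoms that were apart. The other three ring bonds remain and are redrawn: O5-C1 rises to a double bond, C1-C7 drops to a single bond, and C7-C6 rises to a double bond. The one change between the members is the remaining group on C6: a cyano group in the cyano member, a cyclopropyl group in the cyclopropyl member. That group sits directly on a reacting atom, at one end of the bond that breaks. Each product is an open-chain trifluoromethyl ketone: C1 bears the trifluoromethyl group and the carbonyl oxygen O5, and C7-C6 is a double bond with C1 and the varied group drawn trans across it.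

The geometries come from B3LYP-D3(BJ)/def2-SVP for both kinds of energy, the harmonic frequencies from the same level; for either member a barrier is the height above the reactant at its lowest located minimum; every barrier below is computed at B3LYP-D3(BJ)/def2-SVP in the gas phase; which barrier is the lower is said only for gaps over 1.0 kcal/mol; for the free energies every molecule counts as an ideal gas at 1 atm and 298.15 K. In electronic energy the barrier is 21.9 kcal/mol for the cyano member and 17.5 kcal/mol for the cyclopropyl member; between the two lies a gap of 4.4 kcal/mol, the cyclopropyl member being the lower. The cyano member's barrier stands at 20.3 kcal/mol and the cyclopropyl member's at 15.9 kcal/mol in free energy: the cyclopropyl member has the lower barrier, by 4.4 kcal/mol. From electronic energy to free energy the cyano member's barrier moves by -1.6 kcal/mol and the cyclopropyl member's by -1.6 kcal/mol; the gap, the cyclopropyl member's barrier less the cyano member's, stays at -4.4 kcal/mol: unchanged to the tenth. Across 368 counted pairs of 264 reactions in this class, the sizes of the moves have these medians: 1.9 kcal/mol for a barrier, 0.4 kcal/mol for a gap; for eight of ten gaps the move is 1.0 kcal/mol or less; of the 296 pairs whose gap is called in electronic energy, the order in free energy is the same in 282, the reverse in none and too close to call in 14; this pair is one of those counted. If a further pair of this class is in question, the gap in electronic energy carries over to free energy as it is, within 1.0 kcal/mol in eight cases of ten; against a gap's 0.4 kcal/mol, a barrier's own median move is 1.9 kcal/mol: twice as much or more; none of these numbers says how accurate the harmonic treatment is. For this pair the gap's move is 0.0 kcal/mol: within the 1.0 kcal/mol that covers eight cases of ten; and the order stands: the lower barrier is the cyclopropyl member's in electronic energy and in free energy.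

How often such an estimate holds was counted on some computed cases of the class; for further cases it may hold less often.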